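How high is the barrier for this step, and how close does a forecast made from the structures alone come to the calculation?

Let us take it in the order a reader at a desk would. The forecaster could see the structures and the bonds that change, and it could see no number of the calculation: no energy and no length. Here is what it had in front of it: `O=C(C(F)(F)F)[C@H:4]([CH3:8])[O:5][CH:3]=[O:6]>>O=C(C(F)(F)F)[CH:4]=[CH2:8].[O:5]=[CH:3][OH:6]`. As drawn, from left to right, this step is an ester pyrolysis (syn elimination of an acid from a carboxylic or carbonic ester).

Read the drawing slowly. C4 carries the methyl carbon C8, the formate oxygen O5 and the trifluoroacetyl carbonyl. O5 is joined to the formyl carbon C3, and C3 bears the carbonyl oxygen O6. Now follow the atoms. H8 leaves C8 for O6, which means that H8-O6 forms and H8-C8 breaks. C4-O5 breaks in the same step. C8-C4 rises to a double bond, O5-C3 rises to a double bond, and C3-O6 drops to a single bond. Six atoms, O6, C3, O5, C4, C8 and H8, make up the ring at the transition state.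

The forecaster reasoned that the carbon losing the oxygen would take on some positive character as C4-O5 stretched. It reasoned that the trifluoroacetyl group next to C4 would resist that character. The hydrogen transfer would then have to carry more of the work. The forecaster thought that the methyl hydrogen on C8 would bring no compensating acidity. The forecaster judged that a formate would leave somewhat more easily than an acetate. The forecaster concluded that these effects would net out to one figure for the barrier. The forecaster pictured a roughly synchronous ring, with H8 roughly midway between C8 and O6. It guessed one distance for H8-O6 and one for C4-O5. It expected the transition state to lie in the central region of the path.

With those expectations on the table, we can turn to the calculation. The height of the climb comes next. Unless something else is named, an energy here is an electronic energy at ωB97M-V/def2-TZVP on geometries from B3LYP-D3(BJ)/def2-SVP in the gas phase, and a barrier is counted from the minimum at the reactant end of the path. The calculation gives a 52.5 kcal/mol barrier in electronic energy above the minimum at the reactant end of the path at ωB97M-V/def2-TZVP//B3LYP-D3(BJ)/def2-SVP in the gas phase. The blind forecast of 44.0 kcal/mol for the barrier in electronic energy above the minimum at the reactant end of the path at ωB97M-V/def2-TZVP//B3LYP-D3(BJ)/def2-SVP in the gas phase came out 8.5 kcal/mol too low. Beyond the barrier, the same path closes with a 6.2 kcal/mol reaction energy in electronic energy between the minima at the two ends of the path at ωB97M-V/def2-TZVP//B3LYP-D3(BJ)/def2-SVP in the gas phase.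

Now the distances, taking the breaking carbon-oxygen bond to start with. The path opens with a C4-O5 distance of 1.44 Å at the reactant end of the path, and the transition state has a C4-O5 distance of 2.03 Å at the transition state. The forecast of 2.05 Å for C4-O5 came out 0.02 Å too long, which counts as a hit. The bond from C8 to its hydrogen comes next. Here the optimised structures have an H8-C8 distance of 1.10 Å at the reactant end of the path and an H8-C8 distance of 1.30 Å at the transition state. For the new bond to H8, the calculation has an H8-O6 distance of 0.99 Å at the product end of the path and an H8-O6 distance of 1.34 Å at the transition state. The forecast of 1.32 Å for H8-O6 came out 0.02 Å too short, which counts as a hit.

Around C8-C4, the optimised transition state has an angle H8-C8-C4-O5 of -6° at the transition state. The vibration that carries the molecule over the top appears as a single imaginary frequency of 1333i cm-1. H8-O6 makes up 52% of the stretching of the three forming and breaking bonds in the imaginary mode, and H8-C8 makes up 47% of the stretching of the three forming and breaking bonds in the imaginary mode. C4-O5 makes up 1% of the stretching of the three forming and breaking bonds in the imaginary mode.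

Then we ask how much bonding remains at the top. Bond orders are Wiberg bond orders in the IAO basis and charges are IAO charges, at B3LYP-D3(BJ)/def2-SVP. The three bonds drawn as forming or breaking have a bond order of 0.34 for H8-O6 at the transition state, a bond order of 0.48 for H8-C8 and a bond order of 0.34 for C4-O5. Elsewhere in the ring the transition state has a bond order of 1.36 for C8-C4, a bond order of 1.44 for O5-C3 and a bond order of 1.49 for C3-O6.

Charges can be read the same way, each beside its starting value. For the travelling hydrogen, the calculation sets 0.14 e on H8 at the reactant end of the path beside 0.28 e on H8 at the transition state. For the departing oxygen, it sets -0.34 e on O5 at the reactant end of the path beside -0.46 e on O5 at the transition state.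

How far along are the bonds? H8-O6 has covered 45% of the way to its product bond order, and H8-C8 has covered 50% of the way to its product bond order. At the transition state, H8-C8 and H8-O6 are about equally far along. C4-O5 has covered 63% of the way to its product bond order at the transition state. Along the path the bonds change in one stage. The three forming and breaking bonds have made 52% of their change in bond order on average at the transition state. As for where the transition state stands on the path, the blind forecast that the transition state would be central holds: the transition state is central.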